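`c1ccc(O[C@@H:1]2[CH2:9][C:8](c3ccccc3)=[N:3]2)cc1`

Notes on one step, structures first. C1 carries a phenoxy group and one hydrogen, and its two ring neighbours are N3 and C9. C9 is a plain methylene carbon and sits between C1 and C8. C8 carries a phenyl group and is double-bonded to N3. The ring of the reactant has four atoms. As drawn, C1 is a stereocentre in the reactant.

The step as drawn: `c1ccc(O[C@@H:1]2[CH2:9][C:8](c3ccccc3)=[N:3]2)cc1>>c1ccc(O/[CH:1]=[N:3]/[C:8](c2ccccc2)=[CH2:9])cc1`.

On the right of the arrow the ring is gone: an open chain runs from C1 through N3 and C8 to C9, with the phenoxy group still on C1, the phenyl group still on C8, and C9 as a methylene end. The reactant has one double bond outside the phenyl rings, between C8 and N3; the product has two, between C1 and N3 and between C8 and C9.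

As drawn, from left to right, this step is a four-electron ring opening of a 1-azetine.

Bond bookkeeping next, and by bond order is meant the Wiberg bond order in the IAO basis. Reading the two drawings against each other, C9-C1 breaks, C9-C8 rises to a double bond, N3-C1 rises to a double bond, and C8-N3 drops to a single bond. The hydrogens on C1 and C9 stay where they are in the drawing, and both phenyl rings stand outside the changes. C9-C1 is the one bond here that the drawing breaks, so that is the bond to follow along the path.

Convention for everything below: barriers are counted from the minimum at the reactant end of the path; unless something else is named they are given in electronic energy, in the gas phase, at B3LYP-D3(BJ)/def2-SVP.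

Following C9-C1 in the calculated path, at 27% of the stretch of the path in which the bonds change the electronic energy at B3LYP-D3(BJ)/def2-SVP in the gas phase is 20.6 kcal/mol above the minimum at the reactant end of the path, with C9-C1 at 1.93 Å (bond order 0.72). Where does the transition state lie? The transition state comes at 41% of the stretch of the path in which the bonds change. Judged by how far the bond changes have come, the transition state is central. And C9-C1, at what point is it half changed? C9-C1 is half changed at 42% of the stretch of the path in which the bonds change.

How high is the barrier? The calculation finds a barrier in electronic energy above the minimum at the reactant end of the path at B3LYP-D3(BJ)/def2-SVP in the gas phase that comes to 23.8 kcal/mol. Beside it stands a barrier in electronic energy above the minimum at the reactant end of the path at ωB97M-V/def2-TZVP//B3LYP-D3(BJ)/def2-SVP in the gas phase that comes to 27.2 kcal/mol. The path has a single stage.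

Back to C9-C1, the bond between the carbon that keeps the phenoxy group and the methylene carbon: at 98% of the stretch of the path in which the bonds change the electronic energy at B3LYP-D3(BJ)/def2-SVP in the gas phase is 7.3 kcal/mol above the minimum at the reactant end of the path, with C9-C1 at 2.54 Å (bond order 0.10). At 98% of that stretch the path is not yet at its end: the energy there lies 17.1 kcal/mol above the minimum at the product end of the path. The calculated step comes out with a -9.8 kcal/mol reaction energy in electronic energy between the minima at the two ends of the path at B3LYP-D3(BJ)/def2-SVP in the gas phase.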